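The groups on and next to the reacting atoms can be read off the reaction as drawn, `C[N-:9][N+:2]#[C:3]c1ccc([N+](=O)[O-])cc1.Br[C:6]#[CH:4]>>C[n:9]1[n:2][c:3](-c2ccc([N+](=O)[O-])cc2)[cH:4][c:6]1Br`. The step drawn here, read from left to right, is a 1,3-dipolar cycloaddition of a nitrile imine to an alkyne. In `C[N-:9][N+:2]#[C:3]c1ccc([N+](=O)[O-])cc1` the reacting atoms form a chain of three, N9, N2 and C3. The end atom N9 bears a methyl group and a formal negative charge. The central atom N2 bears a formal positive charge and no substituent, and it is drawn with a triple bond to C3. The other end atom, C3, carries a phenyl ring, and that ring has a nitro group para to C3. In `[CH:4]#[C:6]Br` the atoms C4 and C6 are joined by a triple bond. This alkyne is terminal, with its hydrogen on C4 and its bromine on C6. Two bonds form between the molecules. C3-C4 is a new bond, and it joins the end of the chain that holds the aryl ring to the alkyne carbon that holds hydrogen. N9-C6 is a new bond as well, and it joins the end of the chain that holds the methyl group to the alkyne carbon that holds bromine. N2-C3 and C4-C6 are each drawn as a triple bond in the reactants, and neither is triple in the product. At the saddle point the reacting atoms form a ring of five atoms: N9, N2, C3, C4 and C6. The product, `C[n:9]1[n:2][c:3](-c2ccc([N+](=O)[O-])cc2)[cH:4][c:6]1Br`, is a pyrazole, with a new five-membered ring of three carbons and two adjacent nitrogens, and N9 and N2 carry no formal charge in it. Geometries from B3LYP-D3(BJ)/def2-SVP; on them electronic energies in the gas phase, barriers from the separated molecules. -2.9 kcal/mol: by so much this step's barrier moves from M06-2X/def2-TZVP, 9.0 kcal/mol, to ωB97M-V/def2-TZVP, 6.1 kcal/mol. Of its class 107 steps are computed alike: for them that move has a median of -1.5 kcal/mol, and eight of ten lie between -2.1 kcal/mol and -1.1 kcal/mol: this step lies under the lower end of that span. For a next step of this class computed alike: add the class's median to the barrier at M06-2X/def2-TZVP and allow for 0.6 kcal/mol: in eight of ten or more of these steps the sum lay that near the barrier at ωB97M-V/def2-TZVP. On this step itself 9.0 kcal/mol with the median added gives 7.5 kcal/mol, 1.4 kcal/mol from the 6.1 kcal/mol at ωB97M-V/def2-TZVP: outside that allowance; with nothing added the two barriers lie 2.9 kcal/mol apart; this step is itself among the 107 steps counted.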